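Exam question: for the step `COC[C@@]1(C(=O)OC)C[C@@H:3]2[N:6]=[N:8][C@@:1]1(C)[N:7]=[N:5]2>>COC[C@@]1(C(=O)OC)C[CH:3]=[N:6][N:8]=[C:1]1C.[N:5]#[N:7]`, how high is the barrier, how long are the two breaking bonds at the transition state, and where along the path does that transition state stand?

The forecaster thought at once of a very stable small molecule leaving a bicycle. As drawn, from left to right, this step is a retro-Diels-Alder loss of dinitrogen from the bicyclic adduct of an azine and an alkene.

The reactant has two bridgehead carbons, C1 and C3, and three bridges between them. One bridge is the pair N6 and N8, joined by a double bond, with N6 on C3 and N8 on C1. A second bridge is the pair N7 and N5, also joined by a double bond, with N5 on C3 and N7 on C1. The third bridge holds two carbons: a methylene group on C3 and a quaternary carbon on C1. That quaternary carbon bears the ester group and the methoxymethyl group. C1 bears a methyl group and C3 bears a hydrogen. The bonds C1-N7 and N5-C3 break, and N7 and N5 leave as dinitrogen. C1-N8 and C3-N6 rise to double bonds, N7-N5 rises to a triple bond, and N6-N8 drops to a single bond. The organic product is a six-membered ring that still holds the ester group, the methoxymethyl group and the methyl group.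

The forecaster reasoned that this loss of a small stable molecule should be strongly driven. A drive of that kind should go with an early transition state. Both breaking bonds would stretch only moderately at that point, and the barrier should be low. The forecaster reasoned that a tertiary C1 with its methyl group should bear partial electron deficiency or radical character better than C3 with its hydrogen. It reasoned that the step should be concerted but somewhat asynchronous, with C1-N7 stretched further than N5-C3. The forecaster concluded that the transition state should be early, and it guessed a value for the barrier and for each of the two lengths.

The answer begins with the geometry of the bonds that break. The optimised structures have a C1-N7 distance of 1.49 Å at the reactant end of the path and a C1-N7 distance of 1.84 Å at the transition state. The forecast of 2.15 Å for C1-N7 was 0.31 Å too long. The other breaking bond has an N5-C3 distance of 1.47 Å at the reactant end of the path and an N5-C3 distance of 1.79 Å at the transition state. The forecast of 2.05 Å for N5-C3 was 0.26 Å too long. Placed side by side, C1-N7 at the transition state, 1.84 Å, is longer than N5-C3, 1.79 Å.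

By bond order is meant the Wiberg bond order in the IAO basis, by charge the IAO charge, at B3LYP-D3(BJ)/def2-SVP. How far have the bonds come at the transition state? Of the pair that breaks, the bond order of C1-N7 at the transition state, 0.54, and that of N5-C3, 0.58, are about the same. In the ring that stays, the calculation has a bond order of 1.26 for C1-N8 at the transition state, a bond order of 1.27 for C3-N6 and a bond order of 1.55 for N6-N8. The leaving pair of nitrogens shows a bond order of 2.34 for N7-N5. Its charges are N7 with a charge of -0.12 e at the reactant end of the path and N7 with a charge of -0.06 e at the transition state. The partner atom has N5 with a charge of -0.10 e at the reactant end of the path and N5 with a charge of -0.04 e at the transition state. In terms of progress, C1-N7 stands at 44% of its change in bond order, and N5-C3 stands at 41% of its change in bond order. On average the two breaking bonds stand at 42% of their change in bond order. The blind forecast that the transition state would be early does not hold: this is a central transition state. At the transition state, C1-N7 and N5-C3 are about equally far along, and along the path C1-N7 and N5-C3 change together. The path runs in one stage.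

The energy remains. What follows is electronic energy at ωB97M-V/def2-TZVP on geometries from B3LYP-D3(BJ)/def2-SVP in the gas phase wherever nothing else is named, with each barrier counted from the reactant at its lowest located minimum. Across the step as a whole, the calculation arrives at a reaction energy of -37.1 kcal/mol in electronic energy between the separate, relaxed molecules of the two sides at ωB97M-V/def2-TZVP//B3LYP-D3(BJ)/def2-SVP in the gas phase. Does a surrounding medium shift the barrier? Going from the gas phase to the SMD (solvation model based on density) continuum model of acetonitrile at B3LYP-D3(BJ)/def2-SVP, in electronic energy, moves the barrier, counted from the reactant at its lowest located minimum, by 0.3 kcal/mol, which counts as about the same. Going from the gas phase to the SMD (solvation model based on density) continuum model of toluene at B3LYP-D3(BJ)/def2-SVP, in electronic energy, moves the barrier, counted from the reactant at its lowest located minimum, by 0.4 kcal/mol, which counts as about the same. That leaves the height of the barrier. On the geometries optimised at B3LYP-D3(BJ)/def2-SVP, the saddle point's and those of the minima on both sides, the barrier in electronic energy above the reactant at its lowest located minimum in the gas phase comes to 10.7 kcal/mol at B3LYP-D3(BJ)/def2-SVP, 10.3 kcal/mol at B3LYP-D3(BJ)/6-31G(d), 14.2 kcal/mol at PBE0-D3(BJ)/def2-SVP, 13.9 kcal/mol at ωB97X-D/def2-TZVP and 13.9 kcal/mol at ωB97M-V/def2-TZVP. The blind forecast of 18.0 kcal/mol for the barrier in electronic energy above the reactant at its lowest located minimum at ωB97M-V/def2-TZVP//B3LYP-D3(BJ)/def2-SVP in the gas phase was 4.1 kcal/mol too high.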